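`[CH:1]#[N+:9][CH2-:7].C1C[CH:4]=[CH:3]O1>>C1C[C@@H:4]2[CH2:7][N:9]=[CH:1][C@@H:3]2O1`

`CC[C:1]#[N+:9][CH2-:7].C1C[CH:4]=[CH:3]O1>>CC[C:1]1=[N:9][CH2:7][C@H:4]2CCO[C@@H:3]12`

As drawn, from left to right, either reaction is a 1,3-dipolar cycloaddition of a nitrile ylide to an alkene.

The one difference between the two reactions stands on C1, itself a reacting atom at which a new bond forms: the hydrogen member has a hydrogen on this carbon, the ethyl member an ethyl group. In each ylide C1 is joined by a triple bond to N9, which carries a positive formal charge, and N9 is joined to C7, a methylene carbon with a negative formal charge. The partner in both reactions is the same alkene, a five-membered ring of four carbons and one oxygen, with a double bond between C3 and C4 and with C3 bonded to the ring oxygen. Two bonds form: C1-C3 and C7-C4. No bond is drawn as breaking. C3-C4 drops to a single bond, and the triple bond at C1 is drawn as a carbon-nitrogen double bond in the product. Each product is bicyclic: a new five-membered ring of C1, N9, C7, C4 and C3 is fused through C3-C4 to the oxygen ring, with C1 as an imine carbon still bearing the hydrogen or the ethyl group.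

For either member a barrier is the height above the separated molecules; the level B3LYP-D3(BJ)/def2-SVP and the gas phase apply to every barrier here; which barrier is the lower is said only for gaps over 1.0 kcal/mol; one set of geometries, from B3LYP-D3(BJ)/def2-SVP, serves both kinds of energy, and the harmonic frequencies come from there too; a free energy here means 298.15 K and an ideal gas at 1 atm for every molecule; at the saddle point the two molecules move as one: of two molecules' translation and rotation only one molecule's is left, and the free energy counts that loss where the electronic energy does not. For the hydrogen member the barrier in electronic energy is 6.8 kcal/mol, for the ethyl member it is 5.2 kcal/mol: the two lie 1.6 kcal/mol apart, and the ethyl member has the lower barrier. In free energy the calculation gives 20.3 kcal/mol for the hydrogen member and 18.3 kcal/mol for the ethyl member; the ethyl member's is the lower by 2.0 kcal/mol. From electronic energy to free energy the hydrogen member's barrier moves by +13.5 kcal/mol and the ethyl member's by +13.1 kcal/mol: the gap (the ethyl member's barrier less the hydrogen member's) goes from -1.6 kcal/mol to -2.0 kcal/mol and so moves by 0.4 kcal/mol. Over 128 counted pairs, made of 130 reactions of this class, the median size of a barrier's move is 13.2 kcal/mol, that of a gap's move 0.3 kcal/mol; 0.7 kcal/mol or less is the move of eight gaps in ten; of the 94 pairs whose gap is called in electronic energy, the order in free energy is the same in 92, the reverse in none and too close to call in 2; this pair is one of those counted. For a further pair of this class, what the gap is in electronic energy serves as the estimate in free energy, and eight of ten stay within 0.7 kcal/mol of that; a barrier by itself moves by 13.2 kcal/mol in the median, at least twice as far as a gap (0.3 kcal/mol); how true the harmonic treatment is lies outside these numbers. Worked on this pair: a move of 0.4 kcal/mol, within the allowance of 0.7 kcal/mol; the order of the two holds, with the ethyl member the lower in electronic energy as in free energy.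

How often such an estimate holds was counted on some computed cases of the class; for further cases it may hold less often.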